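The bonds to be made and broken in `Brc1ccc(C[S@@H+:3][SiH2-:1])cc1>>Brc1ccc(C[S:3][SiH3:1])cc1` are Si1-H3, which forms, and S3-H3, which breaks. As drawn, from left to right, this step is a shift of a hydrogen from sulfur to silicon in the Lewis adduct of a silylene with a single thiol molecule, the second half of the insertion into the S-H bond, computed in the gas phase. The reactant, `[SiH2-:1][SH+:3]Cc1ccc(Br)cc1`, is drawn with two formal charges on adjacent atoms: positive on S3 and negative on Si1. S3 carries three substituents, namely Si1, H3 and a benzylic methylene group, and the drawing gives this sulfur a defined configuration. H3 is the one hydrogen on S3. Si1 carries two further hydrogens, both unlabelled. The methylene group joins S3 to a six-membered benzene ring, and a bromine atom stands on that ring para to the methylene group. The product, `[SiH3:1][S:3]Cc1ccc(Br)cc1`, carries no formal charge: new in it is the Si1-H3 bond, Si1 now bears three hydrogens beside S3, and S3 bears just Si1 and the methylene group. Geometries from B3LYP-D3(BJ)/def2-SVP; on them electronic energies in the gas phase, barriers from the reactant at its lowest located minimum. This step's barrier is 15.0 kcal/mol at B3LYP/def2-SVP and 15.8 kcal/mol at B3LYP-D3(BJ)/def2-SVP: it moves by +0.8 kcal/mol. The 141 steps of its class computed alike show +0.7 kcal/mol in the median for that change, eight of ten between -0.7 kcal/mol and +2.0 kcal/mol: this step lies inside that span. Here the allowance outweighs the class's median move, +0.7 kcal/mol; on a next step computed alike the B3LYP/def2-SVP barrier and the class's median together estimate the barrier that B3LYP-D3(BJ)/def2-SVP would give, allowance 1.4 kcal/mol: eight of ten or more of the counted steps lay inside. By themselves this step's two barriers differ by 0.8 kcal/mol; the sum with the median is 15.7 kcal/mol, 0.1 kcal/mol the distance left: within the allowance. This step is itself among the 141 steps counted.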